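Seeing `c1c(F)c(cc(Cl)c1[C@@:7]1([O:3][C:1](=[O:2])C)[CH2:4]C(=NN1C(=O)COc1c(Cl)cc(Cl)cc1)c1ccc(OC)cc1)Cl>>c1c(OC)ccc(c1)-c1nn(C(=O)COc2c(Cl)cc(Cl)cc2)[c:7](-c2cc(c(Cl)cc2Cl)F)[cH:4]1.[C:1](=[O:3])([OH:2])C`, the forecaster reasoned that the ring would keep the acetate on C7 close to H4 on C4, so that little reorganisation would be needed.

The drawing shows a loss of acetic acid from an acetate.

The reactant has a five-membered ring of two nitrogens and three carbons. In that ring, C7 bears a ring nitrogen carrying an acyl group, an aryl ring with chlorine and fluorine on it, and the acetate through O3. Its neighbour C4 bears H4. As drawn, O2-H4 forms, and C7-O3 and C4-H4 break. O3-C1 rises to a double bond and C1-O2 becomes a single bond, which leaves acetic acid as the second product. C7-C4 gains double-bond character in the new ring of the first product.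

From these structures the forecaster expected several features to ease the step. The forecaster reasoned that a tertiary benzylic C7 should carry developing positive charge with help from the lone pair of the ring nitrogen. It thought that the acyl group on that nitrogen and the halogenated aryl ring would weaken this help. The forecaster expected the adjacent carbon-nitrogen double bond to activate the hydrogen on C4. It assumed that part of the driving force of forming the pyrazole would be felt at the saddle point. The forecaster argued that charge separation would be costly in the gas phase, and it concluded that these features would lower the barrier only in part.

For the geometry, the forecaster pictured a transition state with carbon-oxygen cleavage further advanced than proton transfer. It expected an ion-pair-like acetate on a cationic ring, and it concluded that C7-O3 should be strongly stretched. The forecaster expected proton transfer to be under way as well. It reasoned that the acetate oxygen should be a strong base in the gas phase, and it reasoned that the developing cation should acidify the hydrogen on C4. It expected C4-H4 to be clearly elongated.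

Energies and coordinates rest on OrbMol v2 (a neural network potential). The potential imitates ωB97M-V in def2-TZVPD. A small network taught on like steps at the potential's target DFT level adjusted the electronic energies and left the geometries unchanged.

The zero is the starting minimum, with gas-phase free energy (low modes after Grimme, 1 atm and 298 K).

For the climb itself, the computation returns a barrier that comes to 26.7 kcal/mol. One initial conformer underlies the barrier.

The blind guess of 30.0 kcal/mol for the barrier ended up 3.3 kcal/mol too high.

The balance of the whole step is a reaction energy that comes to -15.6 kcal/mol from one end of the path to the other, where the products stay together as one complex.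

Now the bonds, beginning with the one that forms. The new bond appears with O2-H4 of length 1.46 Å in the transition state and O2-H4 at 0.97 Å at the path's end.

GFN2-xTB provided the bond orders, of Wiberg's kind.

That new bond carries an O2-H4 bond order of 0.23 at the saddle point. Inside the acetate group the computation returns a C1-O2 bond order of 1.46 beside an O3-C1 bond order of 1.45. The ring contributes a C7-C4 bond order of 1.14.

The bond that breaks at the acetate oxygen carries a C7-O3 bond order of 0.24. Its geometry shows C7-O3 measuring 1.44 Å at the reactant end and C7-O3 at 2.14 Å at the transition state.

The guess of 2.15 Å for C7-O3 lay 0.01 Å too long.

The other bond that breaks has a C4-H4 bond order of 0.61. Here the optimised structures show C4-H4 of length 1.09 Å at the path's start and C4-H4 at 1.21 Å in the transition structure.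

The forecast of 1.28 Å for C4-H4 came out 0.07 Å too long. Thermal terms stem from the uncorrected potential.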